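Student: Here is a reaction, `Cl[C:4]1=[CH:7][CH:9]=[CH:1]CC1.CN(C)C(=O)[C:8]#[CH:5]>>CN(C)C(=O)[C:8]1=[CH:5][C@@H:1]2CC[C@@:4]1(Cl)[CH:7]=[CH:9]2`. How far does its barrier depend on the kind of calculation behind it?

Tutor: Begin with the two bonds to be made, C4-C8 and C1-C5. As drawn, from left to right, this step is a Diels-Alder reaction with an alkyne as the dienophile. Turning an acyl group about its bond to the alkyne carbon can give more than one saddle point, and only one of them is given here, so its barrier is not shown to be the lowest; a check of eight reactions of amide, aldehyde, trifluoromethyl ketone and diester alkynes (b3lyp-d3bj with def2-svp, up to five starts each) found two to four, the two lowest about the same in height on six, close on two.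

Now look at the two molecules. One is a six-membered carbon ring holding the double bonds C4-C7 and C9-C1, which are joined through the single bond C7-C9. C4 carries a chlorine atom, C1 carries a hydrogen, and two methylene carbons complete the ring between C4 and C1. The other molecule is an alkyne with the triple bond C8-C5: C5 carries a hydrogen, and C8 carries the dimethylamide group through its carbonyl carbon. In the product, C7-C9 rises to a double bond, C4-C7 and C9-C1 each drop to a single bond, and C8-C5 drops to a double bond. The product is a bicycle with C1 and C4 as bridgeheads, linked by three two-carbon bridges. C4 now bears chlorine, C7, C8 and a methylene carbon, and C1 bears hydrogen, C5, C9 and the other methylene carbon.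

The geometries come from B3LYP-D3(BJ)/def2-SVP; the barriers, electronic energies in the gas phase, count from the separated molecules. This step's barrier reads 17.2 kcal/mol at M06-2X/def2-TZVP and 17.6 kcal/mol at ωB97M-V/def2-TZVP, a move by +0.4 kcal/mol. The median move among 377 steps of its class computed alike is +0.2 kcal/mol; eight of ten of those steps lie between -0.3 kcal/mol and +0.7 kcal/mol: this step lies inside that span. Little comes from the class's median move, +0.2 kcal/mol, so look to the allowance; the barrier at ωB97M-V/def2-TZVP of a next step computed alike is estimated by its barrier at M06-2X/def2-TZVP with the class's median added, give or take 0.5 kcal/mol: in the class itself that held for eight of ten or more of the steps. The bare distance between this step's two barriers is 0.4 kcal/mol; the sum with the median is 17.4 kcal/mol, 0.2 kcal/mol the distance left: within the allowance. This step belongs to the 377 steps counted.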